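What can I read off before any number? I begin with the drawing: `C/[N:4]=[N+:6](\C)[N-:5]C.C/[CH:1]=[CH:9]\C>>C[N:4]1[N:6](C)[N:5](C)[C@@H:9](C)[C@H:1]1C`. N4 carries a methyl group. N6, in the middle of the dipole, carries one as well. N5 carries a third. C1 and C9, the two alkene carbons, each carry a methyl group too. N4-C1 forms and N5-C9 forms in the same step, and a ring of five atoms closes. C1-C9 drops to a single bond. N4-N6 drops to a single bond as well.

Now the second dipole: `COC(=O)[N-:5]/[N+:6](C)=[N:4]/C`. I compare it with the first, atom by atom. One group differs. Methoxycarbonyl stands on N5 where methyl stood. The change sits directly on an atom that gains a bond.

The forecaster reasoned that the methoxycarbonyl group would pull electron density out of N5 into the carbonyl. It reasoned that this would lower the dipole's unoccupied orbital and strengthen its interaction with the filled orbital of the alkene. It expected the negative charge to spread and less charge to reorganise as N5-C9 forms. The forecaster judged that the methyl group would push density onto N5. The forecaster concluded that the methoxycarbonyl member would have the lower barrier, and it guessed a figure for the gap.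

The level is ωB97M-V/def2-TZVP//B3LYP-D3(BJ)/def2-SVP in the gas phase and the energies are given in electronic energy, unless something else is named; a barrier is counted from the separated molecules. The blind forecast that the methoxycarbonyl member would have the lower barrier holds: the barrier in electronic energy above the separated molecules at ωB97M-V/def2-TZVP//B3LYP-D3(BJ)/def2-SVP in the gas phase for the methoxycarbonyl member, 11.1 kcal/mol, is lower than that for the methyl member, 24.8 kcal/mol. As to the size of the gap, the blind forecast of 2.0 kcal/mol for the gap by which the methoxycarbonyl member would lie below the other, both barriers taken in electronic energy above the separated molecules at ωB97M-V/def2-TZVP//B3LYP-D3(BJ)/def2-SVP in the gas phase, came out 11.7 kcal/mol too small. The barrier in electronic energy above the separated molecules at ωB97M-V/def2-TZVP//B3LYP-D3(BJ)/def2-SVP in the gas phase of the methoxycarbonyl member lies 13.7 kcal/mol below that of the methyl member.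

Now I go to the transition states. The bond orders are of Wiberg's kind, in the IAO basis, at B3LYP-D3(BJ)/def2-SVP. The group sits on N5. I ask about N5-C9 now, then N4-C1. N4-C1 at the transition state of the methyl member, 2.15 Å, and N5-C9, 2.15 Å, are about the same, and at the transition state of the methyl member, N4-C1 and N5-C9 are about equally far along. N4-C1 at the transition state of the methoxycarbonyl member, 2.13 Å, and N5-C9, 2.16 Å, are about the same, and N4-C1 and N5-C9 are about equally far along at the transition state of the methoxycarbonyl member. I set the two side by side: the two members are about the same in the N4-C1 distance, the N5-C9 distance and the mean share of their change in bond order that the two forming bonds have made, all at the transition state. On the position along the path, the transition state is early in both members.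

How evenly do the two new bonds change? The methyl member shows a synchronicity of 1.00 at the transition state of the methyl member, and the methoxycarbonyl member shows a synchronicity of 0.95 at the transition state of the methoxycarbonyl member.

Where does the step end? The reaction energy in electronic energy between the separate, relaxed molecules of the two sides at ωB97M-V/def2-TZVP//B3LYP-D3(BJ)/def2-SVP in the gas phase for the methoxycarbonyl member, -44.1 kcal/mol, is lower than that for the methyl member, -34.8 kcal/mol.

I take one last look at the barriers, this time on the geometry's own footing. The barrier in electronic energy above the separated molecules at B3LYP-D3(BJ)/def2-SVP in the gas phase for the methyl member, 20.2 kcal/mol, is higher than that for the methoxycarbonyl member, 4.1 kcal/mol.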